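The bonds to be made and broken are read from the drawn equation `C[CH:4]=[N+:1]=[N-:3].c1cc(C[C:6]#[CH:8])co1>>C[C@@H:4]1[N:1]=[N:3][CH:8]=[C:6]1Cc1ccoc1`: C4-C6 and N3-C8 are the new ones on the product side. The step drawn here, read from left to right, is a 1,3-dipolar cycloaddition of a diazo compound to an alkyne. The left side holds two molecules. One is diazoethane, `C[CH:4]=[N+:1]=[N-:3]`, a chain of C4, N1 and N3 in which C4 carries a methyl group and a hydrogen atom, N1 carries a formal positive charge and the terminal atom N3 a formal negative charge. The other is `c1cc(C[C:6]#[CH:8])co1`, a terminal alkyne: C8 carries a hydrogen atom, and C6 carries a methylene group that links it to a beta carbon of a furan ring. The right side holds one molecule, `C[C@@H:4]1[N:1]=[N:3][CH:8]=[C:6]1Cc1ccoc1`, with a new ring of five atoms, running C4, N1, N3, C8, C6, and with no formal charges. No bond is gone entirely from the drawing. C4-N1 drops to a single bond, and C6-C8, drawn triple in the alkyne, is drawn double in the ring. The methyl-bearing carbon C4 is joined to C6, the alkyne carbon with the methylene group, and the terminal nitrogen N3 is joined to C8, the alkyne carbon with the hydrogen atom. C4 is a stereocentre in the product, drawn as a single configuration. Throughout this class two molecules become one; a reaction energy here is the product side's energy less the reactant side's, taken between the separate, relaxed molecules of the two sides; energies, geometries and harmonic frequencies alike come from B3LYP-D3(BJ)/def2-SVP, gas phase. The electronic reaction energy of this step, -57.7 kcal/mol, becomes -52.4 kcal/mol with zero-point energy: the correction amounts to +5.3 kcal/mol. Zero-point energy is what vibrations hold even at absolute zero; where two molecules join, part of their translation and rotation turns into new vibrations, which add to the product side's zero-point energy. For the 22,029 computed steps of whatever class in which two molecules become one, the largest with 28 non-hydrogen atoms, the median of the corrections is +4.5 kcal/mol and four in five fall between +3.4 kcal/mol and +5.6 kcal/mol; for a step whose class is not counted, that gives: electronic reaction energy plus 4.5 kcal/mol, margin 1.1 kcal/mol. That margin comes from the classes counted, most of them cycloadditions, and holds less often outside them. +4.5 kcal/mol is the median correction of 479 counted steps of this one class; four in five of them lie from +3.7 kcal/mol to +5.4 kcal/mol; this step lies inside that range. For a further step of the class: add 4.5 kcal/mol to its electronic reaction energy to obtain the one with zero-point energy; margin 0.9 kcal/mol (how far that range reaches from its median); it is the correction's spread that the margin measures: how accurate the reaction energy is at this level is another matter. The coarser rule, worked on this step, gives -53.2 kcal/mol where the calculation has -52.4 kcal/mol: 0.8 kcal/mol apart, inside the coarser rule's margin of 1.1 kcal/mol. Worked with the class's median, -57.7 kcal/mol plus 4.5 kcal/mol comes to -53.2 kcal/mol, 0.8 kcal/mol from the computed -52.4 kcal/mol, inside the class's margin of 0.9 kcal/mol; on this step neither rule is the closer.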